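`O=[N+]([O-])[c:1]1nc[cH:9][n:5][n:6]1.COc1cccc([C:8]#[CH:4])c1`

Two bonds have to be made, C1-C4 and C9-C8, and two have to be broken, C1-N6 and N5-C9, on the way through `O=[N+]([O-])[c:1]1nc[cH:9][n:5][n:6]1.COc1cccc([C:8]#[CH:4])c1>>COc1cccc(-[c:8]2[cH:9]cn[c:1]([N+](=O)[O-])[cH:4]2)c1.[N:5]#[N:6]`. Take nothing here on trust and read the drawing atom by atom. The first reactant is a ring of six atoms, three of them nitrogen, with a nitro group on one carbon. That carbon is C1; its neighbour N6 is joined to N5, and N5 is joined to C9, a ring carbon with a hydrogen. The second reactant holds C8 and C4 in a triple bond: C4 carries a hydrogen, and C8 carries a benzene ring with a methoxy group. In the product ring C4 stands between C1 and C8, and C8 is joined to C9. N5 and N6 leave the ring as dinitrogen. The new ring has six atoms, one of them nitrogen.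

As drawn, from left to right, this step is a Diels-Alder reaction of a triazine or pyridazine with an alkyne in which dinitrogen leaves in the same kinetic step. From the saddle point the path followed at this level leads down to the aromatic ring and dinitrogen and passes the bicyclic adduct's geometry without stopping at a minimum.

For the energies, unless something else is named, an energy here is an electronic energy at B3LYP-D3(BJ)/def2-SVP in the gas phase and a barrier is counted from the complex of the two partners. For the bonds, the bond orders are of Wiberg's kind, in the IAO basis.

Two things stay open: the place of the transition state on the path, and the order in which the bonds change. Where, then, does the transition state lie? The transition state lies at 17% of the stretch of the path in which the bonds change. What do the four bonds measure there, C1-C4 and C9-C8 on the making side, C1-N6 and N5-C9 on the breaking side? Once 17% of the stretch of the path in which the bonds change lies behind, the electronic energy at B3LYP-D3(BJ)/def2-SVP in the gas phase has come to 28.0 kcal/mol above the complex of the two partners; C1-C4 measures 2.01 Å (bond order 0.42), C9-C8 measures 2.38 Å (0.24), C1-N6 measures 1.38 Å (1.20), N5-C9 measures 1.37 Å (1.32).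

How high is that point? The climb comes out as a barrier of 28.0 kcal/mol above the complex of the two partners, in electronic energy at B3LYP-D3(BJ)/def2-SVP in the gas phase. Beside it stands a barrier of 29.3 kcal/mol above the complex of the two partners, in electronic energy at ωB97M-V/def2-TZVP//B3LYP-D3(BJ)/def2-SVP in the gas phase.

Does a single figure say how far the four bonds have moved at that place? At the transition state the four forming and breaking bonds stand, on average, at 20% of their change in bond order; under 40% counts as early and over 60% as late, so it is early; the per cent of the stretch measures something else, the place on the way. Does N5-C9 stand level with C1-C4 there? At the transition state, N5-C9 is less advanced than C1-C4. And what of C1-N6 against C9-C8? At the transition state, C1-N6 and C9-C8 are about equally far along.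

Do the bonds change together or one after the other? Along the path C1-C4 changes before C1-N6. Does the same go for C1-C4 against N5-C9? Along the path C1-C4 changes before N5-C9. Then C9-C8: how does it stand to the two bonds that break? Along the path C9-C8 changes before C1-N6, and along the path N5-C9 lags behind C9-C8.

Where does C1-C4 reach the middle of its change, and where C9-C8? C1-C4 reaches half of its change at 27% of the stretch of the path in which the bonds change, and C9-C8 reaches half of its change at 38% of that stretch. And the two bonds that break, C1-N6 and N5-C9? C1-N6 reaches half of its change at 62% of that stretch, and N5-C9 reaches half of its change at 66% of that stretch. As for the shape of the whole, the path runs in two stages through a single transition state, with no minimum between them.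

One more look at C1-N6 and N5-C9, with C1-C4 and C9-C8 beside them: what do the four bonds measure further on? Once 51% of the stretch of the path in which the bonds change lies behind, the electronic energy at B3LYP-D3(BJ)/def2-SVP in the gas phase has come to 12.6 kcal/mol below the complex of the two partners; C1-C4 measures 1.54 Å (bond order 0.98), C9-C8 measures 1.59 Å (0.94), C1-N6 measures 1.55 Å (0.86), N5-C9 measures 1.52 Å (0.91). The path goes on beyond the point at 51% of that stretch: the energy there is still 84.4 kcal/mol above the minimum at the product end of the path. The calculation gives a reaction energy of -97.0 kcal/mol between the minima at the two ends of the path, in electronic energy at B3LYP-D3(BJ)/def2-SVP in the gas phase.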